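Bonds to make and break in `CO[B:9](OC)[C@H:3]1[CH:8]=[CH:7][C:5](Cl)=[CH:1]1>>CO[B:9](OC)[C@@H:8]1[CH:3]=[CH:1][C:5](Cl)=[CH:7]1`: B9-C8 forms and B9-C3 breaks. Boron carries two methoxy groups and is bonded to C3 of a five-membered carbon ring. Read along the ring, the sequence is C3, C8, C7, C5, C1 and back to C3. C3 and C8 are ring neighbours, and C8 has a double bond to C7. C5 carries the chlorine and has a double bond to C1. On the right-hand side boron is bonded to C8, and the double bonds stand elsewhere in the ring. C3-C1 rises to a double bond and C7-C5 rises to a double bond. C8-C7 drops to a single bond and C5-C1 drops to a single bond.

As drawn, from left to right, this step is a [1,5]-sigmatropic shift of a boryl group around a cyclopentadiene ring. The two sides of this step are mirror images of one molecule, which a drawing without stereo marks does not show: the step is degenerate.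

The saddle point and the minima on both sides were optimised at B3LYP-D3(BJ)/def2-SVP in the gas phase, and every other level here is a single point on those geometries. Open points for later me: how high is the saddle point above the reactant when boron passes from C3 to C8? And what does each other level give for that same saddle point?

Convention for these notes: energies are given in electronic energy at B3LYP-D3(BJ)/def2-SVP in the gas phase and a barrier is counted from the reactant at its lowest located minimum, unless something else is named. I start with the level at which the saddle point was found. The calculation gives a barrier of 16.5 kcal/mol above the reactant at its lowest located minimum, in electronic energy at B3LYP-D3(BJ)/def2-SVP in the gas phase. Across the whole step there is a reaction energy of 0.0 kcal/mol between the reactant and the product, each at its lowest located minimum, in electronic energy at B3LYP-D3(BJ)/def2-SVP in the gas phase.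

Three other levels remain, each a single point, and I go through them one by one. Take away the dispersion term and keep the basis set: that single point has a barrier of 15.9 kcal/mol above the reactant at its lowest located minimum, in electronic energy at B3LYP/def2-SVP//B3LYP-D3(BJ)/def2-SVP in the gas phase. For the step as a whole it has a reaction energy of 0.0 kcal/mol between the reactant and the product, each at its lowest located minimum, in electronic energy at B3LYP/def2-SVP//B3LYP-D3(BJ)/def2-SVP in the gas phase. At B3LYP-D3(BJ)/def2-SVP, in electronic energy, the D3(BJ) dispersion term moves the barrier, counted from the reactant at its lowest located minimum, by 0.6 kcal/mol: the two values count as about the same.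

Another basis set comes next, on the same geometries, and this single point has a barrier of 16.5 kcal/mol above the reactant at its lowest located minimum, in electronic energy at B3LYP/6-31G(d)//B3LYP-D3(BJ)/def2-SVP in the gas phase. Across the step it has a reaction energy of 0.0 kcal/mol between the reactant and the product, each at its lowest located minimum, in electronic energy at B3LYP/6-31G(d)//B3LYP-D3(BJ)/def2-SVP in the gas phase. Set against B3LYP-D3(BJ)/def2-SVP, B3LYP/6-31G(d)//B3LYP-D3(BJ)/def2-SVP moves the barrier, counted from the reactant at its lowest located minimum, by 0.0 kcal/mol: the two values count as about the same; both barriers are in electronic energy in the gas phase.

The remaining level changes the functional and the basis set at once. Its single point has a barrier of 14.9 kcal/mol above the reactant at its lowest located minimum, in electronic energy at M06-2X/def2-TZVP//B3LYP-D3(BJ)/def2-SVP in the gas phase. For the whole step it has a reaction energy of 0.0 kcal/mol between the reactant and the product, each at its lowest located minimum, in electronic energy at M06-2X/def2-TZVP//B3LYP-D3(BJ)/def2-SVP in the gas phase. Set against B3LYP-D3(BJ)/def2-SVP, M06-2X/def2-TZVP//B3LYP-D3(BJ)/def2-SVP lowers the barrier, counted from the reactant at its lowest located minimum, by 1.6 kcal/mol; both barriers are in electronic energy in the gas phase.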